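`C[C:4](C)=[S+:1][O-:3].COC(=O)[C:5]#[C:9]C(F)(F)F`

C4-C9 and O3-C5 are the two bonds that have to be made in `C[C:4](C)=[S+:1][O-:3].COC(=O)[C:5]#[C:9]C(F)(F)F>>COC(=O)[C:5]1=[C:9](C(F)(F)F)[C:4](C)(C)[S:1][O:3]1`.

As drawn, from left to right, this step is a 1,3-dipolar cycloaddition of a sulfine (a thiocarbonyl oxide) to an alkyne.

What is the first molecule? The sulfine is a chain of three atoms, C4, S1 and O3. C4 is double-bonded to S1, and S1 is single-bonded to O3, with a formal plus charge on S1 and a formal minus charge on O3. C4 carries two methyl groups and no hydrogen.

What is the second molecule? It is an alkyne in which a triple bond joins C5 and C9. C5 carries a methyl ester group, attached through the ester's carbonyl carbon, and C9 carries a trifluoromethyl group.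

Which atoms meet? C4 binds C9, the alkyne carbon with the trifluoromethyl group, and O3 binds C5, the alkyne carbon with the ester group.

What becomes of the bonds already present? As drawn, none of them breaks outright. C4-S1 drops to a single bond. C9-C5, a triple bond in the alkyne, is a double bond in the product.

What stands on the product side? A single molecule with a five-membered ring of S1, O3, C5, C9 and C4, in which the formal charges on S1 and O3 are gone. C4 there has four single bonds, to its two methyl groups, to S1 and to C9.

Each reaction energy is taken between the separate, relaxed molecules of the two sides; the energies are electronic, in the gas phase; one set of geometries, optimised at B3LYP-D3(BJ)/def2-SVP, serves both levels. At B3LYP/def2-SVP this step's reaction energy is -54.8 kcal/mol; at B3LYP-D3(BJ)/def2-SVP it is -64.5 kcal/mol; the shift is -9.7 kcal/mol. Among the 679 steps counted for this class, the shift has its median at -8.7 kcal/mol; -10.6 kcal/mol to -6.5 kcal/mol holds eight of ten; this step, one of those counted, lies inside that span. For a further step in this class, the reaction energy at B3LYP-D3(BJ)/def2-SVP is estimated as the one at B3LYP/def2-SVP less 8.7 kcal/mol; 2.2 kcal/mol is the margin, as far as that span reaches from the median; it is the shift's spread that the margin measures: how near either level comes to the true value is another matter. Worked on this step, -54.8 kcal/mol less 8.7 kcal/mol makes -63.5 kcal/mol; the value computed at B3LYP-D3(BJ)/def2-SVP is -64.5 kcal/mol; the two values lie 1.0 kcal/mol apart, inside the margin. The def2-SVP basis is too small for the bonds of oxidised sulfur. B3LYP-D3(BJ)/def2-SVP puts this step's reaction energy too low: on the same geometries ωB97M-V/def2-TZVP gives -53.6 kcal/mol.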